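On seeing the structures, the forecaster thought of an ethyl group that would hand itself over from carbon to oxygen while the aminooxy group leaves its methylene carbon. The reactant is `C=C(CC)CON`, with labels `C=[C:6]([CH2:7][O:9]N)[CH2:4]C`. The products are `C=[C:6]=[CH2:7]` and `C[CH2:4][O:9]N`. Read off the drawings, C4-C6 breaks, C7-O9 breaks and C4-O9 forms. The four atoms C4, C6, C7 and O9 make up the ring of the transition state.

The forecaster reasoned that a four-membered ring of this kind should be costly. It reasoned further that a plain alkyl carbon has no lone pair and no pi system that could support it in a bridging position. The amino group on oxygen was thought to give the oxygen scant help, and the forecaster judged allylic character growing at the alkene carbon to be the main support, a mistaken premise, since C6 is vinylic and becomes the central carbon of the allene. From these points the forecaster concluded that the barrier should stand above that of the usual pericyclic rearrangements.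

For the geometry, the forecaster pictured the migrating carbon roughly between its old partner and its new one, so that the carbon-carbon bond to be lost would be stretched a good deal. The carbon-oxygen bond to be lost was expected to be stretched less, because the forecaster thought its cleavage would come slightly behind the alkyl transfer. The forecaster judged bond making and bond breaking to be about equally advanced, and it guessed a central transition state.

Now to what the calculation gives, geometry first. The saddle point shows lengths of 2.10 Å for C4-O9 and 2.33 Å for C4-C6 and 1.95 Å for C7-O9 at the transition state. For what comes next a definition is needed: by bond order is meant the Wiberg bond order in the IAO basis, by charge the IAO charge, at B3LYP-D3(BJ)/def2-SVP on the data set's geometries. The calculation gives a bond order of 0.41 for C4-O9 at the transition state, a bond order of 0.38 for C4-C6 and a bond order of 0.42 for C7-O9. The bond between the two carbons that end up in the allene shows a bond order of 1.49 for C7-C6. On how much of its change each bond has made: C4-O9 has made 42% of its change in bond order, and C4-C6 has made 62% of its change in bond order. For the third bond, C7-O9 has made 56% of its change in bond order. On the ethyl carbon's two partners: C4-C6 is further along than C4-O9 at the transition state. Over the set of them, the three forming and breaking bonds have made 53% of their change in bond order on average at the transition state. The charges the calculation gives are C4 with a charge of -0.14 e and O9 with a charge of -0.36 e.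

Then the energies, with the convention stated once: the level is B3LYP-D3/TZVP in the gas phase and the energies are given in electronic energy, unless something else is named; a barrier is counted from the reactant as the data set optimised it on its own. The RGD1 data set reports no path followed from this saddle point at a DFT level; it assigned the saddle point to this reaction with a trained classifier; the energies, at B3LYP-D3/TZVP, are the set's own, and the bond orders and charges are ours, at B3LYP-D3(BJ)/def2-SVP on the set's geometries. For the forward direction the calculation gives a 101.2 kcal/mol barrier in electronic energy at B3LYP-D3/TZVP in the gas phase (above the reactant as the data set optimised it on its own). Between the two sides it gives a reaction energy in electronic energy at B3LYP-D3/TZVP in the gas phase (between the molecules of the two sides, each as the data set optimised it on its own) that comes to 32.0 kcal/mol. For the way back it gives a 69.2 kcal/mol reverse barrier in electronic energy at B3LYP-D3/TZVP in the gas phase (above the separate products, each as the data set optimised it on its own).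

That leaves the verdicts, item by item. On the barrier: the blind forecast of 64.0 kcal/mol for the barrier in electronic energy at B3LYP-D3/TZVP in the gas phase (above the reactant as the data set optimised it on its own) lies 37.2 kcal/mol under the calculated value. On the carbon-carbon bond that breaks: the blind forecast of 2.10 Å for C4-C6 at the transition state is 0.23 Å shorter than the calculated value. On the carbon-oxygen bond that breaks: the forecast of 1.90 Å for C7-O9 is 0.05 Å shorter than the calculated value and counts as a hit. On the look of the saddle point: the blind forecast that the transition state would be central holds: this is a central transition state.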